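`Br[C:5]#[N+:2][O-:4].CC(=O)O[C:7]1=[CH:6]CCCC1`

Start with a ring of five atoms: C5, N2, O4, C7 and C6. Here is the reaction that closes it: `Br[C:5]#[N+:2][O-:4].CC(=O)O[C:7]1=[CH:6]CCCC1>>CC(=O)O[C@:7]12CCCC[C@H:6]1[C:5](Br)=[N:2][O:4]2`.

Which molecule brings what? `[O-:4][N+:2]#[C:5]Br` brings the chain C5, N2, O4, with a bromine on C5. `CC(=O)O[C:7]1=[CH:6]CCCC1` brings C6 and C7, the two doubly bonded carbons of a six-membered ring, and C7 carries the acetoxy group. The step drawn here, read from left to right, is a 1,3-dipolar cycloaddition of a nitrile oxide to an alkene.

Now read off what has to change. C5-C6 forms. O4-C7 forms. C6-C7 drops to a single bond. C5-N2 is drawn triple in the reactant and double in the product. Look at C7 in the product: it now holds two oxygens, O4 and the one of the acetoxy group.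

So how high is the barrier? And does the answer depend on where you start counting, or on the method you use for the energy? Keep in mind that each barrier below belongs to one and the same saddle point.

For a start, unless the sentence names something else, read every energy as electronic energy at ωB97M-V/def2-TZVP on geometries from B3LYP-D3(BJ)/def2-SVP in the gas phase and every barrier as measured from the separated molecules. In the calculation the step has a barrier of 11.3 kcal/mol in electronic energy above the separated molecules at ωB97M-V/def2-TZVP//B3LYP-D3(BJ)/def2-SVP in the gas phase.

Where else can you start? The two partners also form a complex, and that complex is a starting point of its own. Start there and the calculation gives a barrier of 17.3 kcal/mol in electronic energy above the complex of the two partners at ωB97M-V/def2-TZVP//B3LYP-D3(BJ)/def2-SVP in the gas phase.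

How far apart do the two zeros lie on the method of the geometries? Counted from the complex of the two partners the barrier in electronic energy at B3LYP-D3(BJ)/def2-SVP in the gas phase is 8.7 kcal/mol higher than counted from the separated molecules. The depth of the complex is no sharp number here: in a double-zeta basis close partners borrow each other's basis functions, and that lowers both the complex and the transition state by a few kcal/mol against the separated molecules.

Now hold the geometries still and change only the method. On the geometries optimised at B3LYP-D3(BJ)/def2-SVP, the saddle point's and those of the minima on both sides, the barrier in electronic energy above the separated molecules in the gas phase comes to 5.5 kcal/mol at B3LYP-D3(BJ)/def2-SVP, 3.4 kcal/mol at B3LYP-D3(BJ)/6-31G(d), 9.4 kcal/mol at M06-2X/6-31G(d) and 11.3 kcal/mol at ωB97M-V/def2-TZVP.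

What does each change do, set against the method of the geometries? Take the smaller change of basis set as your first case. In electronic energy in the gas phase, the change from B3LYP-D3(BJ)/def2-SVP to B3LYP-D3(BJ)/6-31G(d)//B3LYP-D3(BJ)/def2-SVP lowers the barrier, counted from the separated molecules, by 2.1 kcal/mol. And with the other functional on that basis set? In electronic energy in the gas phase, the change from B3LYP-D3(BJ)/def2-SVP to M06-2X/6-31G(d)//B3LYP-D3(BJ)/def2-SVP raises the barrier, counted from the separated molecules, by 3.9 kcal/mol.

Last, what does a surrounding continuum do? Take one solvent with two models. The barrier, counted from the separated molecules, rises by 1.3 kcal/mol on the way from the gas phase into a conductor-like polarizable continuum model of toluene, at B3LYP-D3(BJ)/def2-SVP, in electronic energy, and the barrier, counted from the separated molecules, rises by 1.4 kcal/mol on the way from the gas phase into the SMD (solvation model based on density) continuum model of toluene, at B3LYP-D3(BJ)/def2-SVP, in electronic energy. Now the second solvent, with the same two models. The barrier, counted from the separated molecules, rises by 2.5 kcal/mol on the way from the gas phase into a conductor-like polarizable continuum model of acetonitrile, at B3LYP-D3(BJ)/def2-SVP, in electronic energy, and the barrier, counted from the separated molecules, rises by 1.5 kcal/mol on the way from the gas phase into the SMD (solvation model based on density) continuum model of acetonitrile, at B3LYP-D3(BJ)/def2-SVP, in electronic energy.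

Where does the step lead? It leads to `CC(=O)O[C@]12CCCC[C@H]1C(Br)=NO2`. The step has a reaction energy of -44.2 kcal/mol in electronic energy between the minima at the two ends of the path at B3LYP-D3(BJ)/def2-SVP in the gas phase. The same step has a reaction energy of -54.9 kcal/mol in electronic energy between the minima at the two ends of the path at ωB97M-V/def2-TZVP//B3LYP-D3(BJ)/def2-SVP in the gas phase.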